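What is the barrier of the step that turns `C[C@@H:2](CC#N)[C:3](=O)[CH:6]=[N+:1]=[N-:4]` into `C[C@H](C=C=O)CC#N` and `N#N`, and from what, and how, is that barrier counted?

C2-C6 forms and C2-C3 breaks, so C2 moves from C3 to C6. C6-N1 breaks in the same step, and N1 and N4 leave as a molecule of their own. C3-C6 rises to a double bond and N1-N4 to a triple bond, and C3 ends up bonded to C6 and its oxygen alone. In the reactant, C3 is the carbonyl carbon, flanked by C2 and C6. C2 is a stereocentre and carries a hydrogen, a methyl group and the arm that ends in the cyano group. C6 carries one hydrogen and the N1-N4 unit, with N1 formally positive and N4 formally negative. All these changes belong to one saddle point.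

How high does that saddle point lie? From which structure does the count start? What happens to the number when the same structures meet other levels of theory, and when a continuum solvent surrounds them?

Barriers are counted from the reactant at its lowest located minimum; unless something else is named they are given in electronic energy, in the gas phase, at ωB97M-V/def2-TZVP//B3LYP-D3(BJ)/def2-SVP. On this convention the step carries a barrier of 33.5 kcal/mol in electronic energy above the reactant at its lowest located minimum at ωB97M-V/def2-TZVP//B3LYP-D3(BJ)/def2-SVP in the gas phase.

The reactant is one molecule. The path reaches a minimum of its own on the reactant side, and this minimum is a second starting point. From it the step carries a barrier of 33.0 kcal/mol in electronic energy above the minimum at the reactant end of the path at ωB97M-V/def2-TZVP//B3LYP-D3(BJ)/def2-SVP in the gas phase.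

Next comes the level of theory. Keeping the structures of the saddle point and of the minima on both sides as B3LYP-D3(BJ)/def2-SVP gave them, the barrier in electronic energy above the reactant at its lowest located minimum in the gas phase is 43.2 kcal/mol at B3LYP-D3(BJ)/def2-SVP, 40.6 kcal/mol at B3LYP/6-31G(d), 37.6 kcal/mol at M06-2X/def2-TZVP, 38.0 kcal/mol at ωB97X-D/6-311+G(d,p) and 33.5 kcal/mol at ωB97M-V/def2-TZVP. Each of these figures also stands against the level that built the geometries. In electronic energy in the gas phase, the change from B3LYP-D3(BJ)/def2-SVP to B3LYP/6-31G(d)//B3LYP-D3(BJ)/def2-SVP lowers the barrier, counted from the reactant at its lowest located minimum, by 2.6 kcal/mol. Likewise, in electronic energy in the gas phase, the change from B3LYP-D3(BJ)/def2-SVP to M06-2X/def2-TZVP//B3LYP-D3(BJ)/def2-SVP lowers the barrier, counted from the reactant at its lowest located minimum, by 5.5 kcal/mol. And in electronic energy in the gas phase, the change from B3LYP-D3(BJ)/def2-SVP to ωB97X-D/6-311+G(d,p)//B3LYP-D3(BJ)/def2-SVP lowers the barrier, counted from the reactant at its lowest located minimum, by 5.2 kcal/mol.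

Last comes the medium, with two continuum models for each of two solvents. Going from the gas phase to a conductor-like polarizable continuum model of acetonitrile at B3LYP-D3(BJ)/def2-SVP, in electronic energy, moves the barrier, counted from the reactant at its lowest located minimum, by 0.2 kcal/mol, which counts as about the same. With the second model of that solvent, going from the gas phase to the SMD (solvation model based on density) continuum model of acetonitrile at B3LYP-D3(BJ)/def2-SVP, in electronic energy, moves the barrier, counted from the reactant at its lowest located minimum, by 0.8 kcal/mol, which counts as about the same. For the other solvent, going from the gas phase to a conductor-like polarizable continuum model of toluene at B3LYP-D3(BJ)/def2-SVP, in electronic energy, moves the barrier, counted from the reactant at its lowest located minimum, by 0.1 kcal/mol, which counts as about the same. Going from the gas phase to the SMD (solvation model based on density) continuum model of toluene at B3LYP-D3(BJ)/def2-SVP, in electronic energy, raises the barrier, counted from the reactant at its lowest located minimum, by 1.1 kcal/mol.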